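`Fc1cc(F)cc([C:5](c2cc(F)cc(F)c2)=[O+:6][O-:3])c1.[OH2:9]`

You have two bonds to make and one to break here, C5-O9, O3-H9 and O9-H9: which is which? Read it off the drawing: `Fc1cc(F)cc([C:5](c2cc(F)cc(F)c2)=[O+:6][O-:3])c1.[OH2:9]>>Fc1cc(F)cc([C:5](c2cc(F)cc(F)c2)([O:6][OH:3])[OH:9])c1`. The step drawn here, read from left to right, is an addition of the O-H bond of a single water or alcohol molecule across a carbonyl oxide, computed in the gas phase.

Take the left side. What is the molecule with the two rings? Its centre is C5, a carbon with a double bond to O6 and a single bond to each ring. O6 carries a formal positive charge and is bonded to O3, the end oxygen, which carries a formal negative charge. Each ring is a six-membered benzene ring joined to C5 through one ring carbon, with fluorine on the two positions meta to that carbon. The two rings bear four fluorine atoms between them. The partner is one water molecule, O9 with H9 and one further hydrogen.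

And the right side? You find one neutral molecule, with no formal charges on it. C5-O9 is the new bond between the water oxygen and the central carbon. O3-H9 is the new bond at the end oxygen. O9-H9 is lost, and H9 passes from O9 to O3. C5-O6 drops to a single bond. C5 now has four single bonds: to O9, to O6 and to the two rings. O9, with its remaining hydrogen, is a hydroxyl group on C5. O6 and O3 make up a hydroperoxy group on the same carbon, a chain that runs from C5 through O6 and O3 and ends in H9.

Each reaction energy is taken between the separate, relaxed molecules of the two sides; electronic energies in the gas phase are used throughout; both levels are run on one set of geometries, from B3LYP-D3(BJ)/def2-SVP. For this step the calculation gives a reaction energy of -39.6 kcal/mol at B3LYP/def2-SVP and of -42.9 kcal/mol at B3LYP-D3(BJ)/def2-SVP: the reaction energy shifts by -3.3 kcal/mol. Within the class, over 95 counted steps, the median shift is -4.5 kcal/mol, with eight of ten between -6.9 kcal/mol and -2.8 kcal/mol; among those counted, this step lies inside that span. As to a further step of the class, the reaction energy at B3LYP-D3(BJ)/def2-SVP is estimated as the one at B3LYP/def2-SVP less 4.5 kcal/mol, allowing 2.4 kcal/mol, as far as that span reaches from the median; the margin tells how well the one level can stand in for the other in this class, not how accurate either is. Applied to this step, the rule turns -39.6 kcal/mol into -44.1 kcal/mol (less 4.5 kcal/mol); the value computed at B3LYP-D3(BJ)/def2-SVP is -42.9 kcal/mol, a gap of 1.2 kcal/mol, inside the margin.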